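How does this sulfine get attached to the alkene, and how high is the climb along the way?

Good question, and we can take it patiently, beginning with what the drawing alone tells us. Here is the reaction as drawn: `[CH2:8]=[S+:5][O-:9].CC(C)(C)C(=O)[CH:2]=[CH2:1]>>CC(C)(C)C(=O)[C@@H:2]1[O:9][S:5][CH2:8][CH2:1]1`. As drawn, from left to right, this step is a 1,3-dipolar cycloaddition of a sulfine (a thiocarbonyl oxide) to an alkene.

Look at each partner in turn. In `[CH2:8]=[S+:5][O-:9]` the methylene carbon C8 is doubly bonded to S5, which carries the formal positive charge, and S5 is bonded to O9, which carries the formal negative charge. In `CC(C)(C)C(=O)[CH:2]=[CH2:1]` the double bond joins C1 and C2. C1 is a methylene end with two hydrogens. C2 carries one hydrogen and the carbonyl group, and the carbon of that carbonyl group bears a tert-butyl group. So the carbonyl group sits directly on one reacting atom, C2, and is one bond removed from C1.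

The product `CC(C)(C)C(=O)[C@@H:2]1[O:9][S:5][CH2:8][CH2:1]1` holds a ring of five atoms: one oxygen, one sulfur and three carbons. Going round it, O9 stands between C2 and S5, S5 between O9 and C8, and C1 links C8 to C2. Two bonds form, C8-C1 and O9-C2. C8-S5 drops to a single bond, and C1-C2 drops to a single bond. The carbonyl group stays on C2, now a ring atom.

What stays open is how the path runs between these structures. Before we walk along it, we need two conventions. For the energies, unless something else is named, an energy here is an electronic energy at B3LYP-D3(BJ)/def2-SVP in the gas phase, and a barrier is counted from the complex of the two partners. For the bonds, bond orders are Wiberg bond orders in the IAO basis.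

Begin with the distances C8-C1 and O9-C2: at 4% of the stretch of the path in which the bonds change the electronic energy at B3LYP-D3(BJ)/def2-SVP in the gas phase is 5.5 kcal/mol above the complex of the two partners, with C8-C1 at 2.61 Å (bond order 0.08), O9-C2 at 2.66 Å (0.05).

Where along that stretch does the transition state lie? The transition state comes at 36% of the stretch of the path in which the bonds change. What do C8-C1 and O9-C2 look like at that point? At 36% of the stretch of the path in which the bonds change the electronic energy at B3LYP-D3(BJ)/def2-SVP in the gas phase is 12.8 kcal/mol above the complex of the two partners, with C8-C1 at 2.05 Å (bond order 0.47), O9-C2 at 2.44 Å (0.22). Which of the two new bonds has come further there? At the transition state, O9-C2 is less advanced than C8-C1. How high is this point? The calculation gives a 12.8 kcal/mol barrier in electronic energy above the complex of the two partners at B3LYP-D3(BJ)/def2-SVP in the gas phase, and beside it stands a 20.9 kcal/mol barrier in electronic energy above the complex of the two partners at ωB97M-V/def2-TZVP//B3LYP-D3(BJ)/def2-SVP in the gas phase.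

Do the two new bonds change together or one after the other? Along the path C8-C1 changes before O9-C2. At what point of the stretch does each one pass the midpoint of its change? C8-C1 reaches half of its change at 38% of the stretch of the path in which the bonds change, and O9-C2 reaches half of its change at 63% of that stretch. Along the path the bonds change in one stage.

Now take C8-C1 and O9-C2 once more: at 99% of the stretch of the path in which the bonds change the electronic energy at B3LYP-D3(BJ)/def2-SVP in the gas phase is 26.1 kcal/mol below the complex of the two partners, with C8-C1 at 1.54 Å (bond order 1.00), O9-C2 at 1.59 Å (0.87). At 99% of that stretch the path is not yet at its end: the energy there lies 9.0 kcal/mol above the minimum at the product end of the path. The step as a whole has a reaction energy of -35.1 kcal/mol in electronic energy between the minima at the two ends of the path at B3LYP-D3(BJ)/def2-SVP in the gas phase. A basis as small as def2-SVP describes oxidised sulfur poorly. With the geometries unchanged, a better level, ωB97M-V/def2-TZVP, gives this step a reaction energy of -29.0 kcal/mol.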